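Drawn in full, the case is `[CH:9]#[N+:1][NH-:5].COC(=O)C[C:2](C)=[CH2:3]>>COC(=O)C[C@:2]1(C)[CH:9]=[N:1][NH:5][CH2:3]1`. In `[CH:9]#[N+:1][NH-:5]`, C9 carries one hydrogen and is joined by a triple bond to N1, which bears the formal positive charge; N1 is bonded in turn to N5, which carries one hydrogen and the formal negative charge. C9 and N5 are therefore the two ends of a three-atom chain, with N1 at its centre. In `[CH2:3]=[C:2](C)CC(=O)OC`, the alkene carbon C2 bears a methyl group and a methylene link that leads to the methyl ester group, while C3 is a terminal methylene end with two hydrogens. The ester group thus sits on the carbon next to C2, and C3 carries hydrogens alone.

Comparing the two sides of the drawing, two bonds form: C9-C2 and N5-C3. C2-C3 drops to a single bond, and C9-N1, drawn triple on the left, is drawn double on the right. The product as drawn holds a five-membered ring. That ring runs through C2, C9, N1, N5 and C3, and C2 now carries the methyl group and the side chain with the ester group as well as its two ring bonds. The step drawn here, read from left to right, is a 1,3-dipolar cycloaddition of a nitrile imine to an alkene.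

What the drawing leaves open is how the energy and the two new bonds behave between its two sides. For all that comes next, energies are given in electronic energy at B3LYP-D3(BJ)/def2-SVP in the gas phase and a barrier is counted from the complex of the two partners, unless something else is named. In the same way, bond orders are Wiberg bond orders in the IAO basis. The path runs in one stage. The atoms to watch along it are C9 and C2 at one new bond, N5 and C3 at the other. On the climb, once 24% of the stretch of the path in which the bonds change lies behind, the electronic energy at B3LYP-D3(BJ)/def2-SVP in the gas phase has come to 13.9 kcal/mol above the complex of the two partners; C9-C2 measures 2.46 Å (bond order 0.16), N5-C3 measures 2.42 Å (0.17).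

Where does the transition state lie? The transition state lies at 34% of the stretch of the path in which the bonds change. How high does it stand? The calculation finds a barrier that comes to 14.9 kcal/mol in electronic energy above the complex of the two partners at B3LYP-D3(BJ)/def2-SVP in the gas phase. Beside it stands a barrier that comes to 16.1 kcal/mol in electronic energy above the complex of the two partners at ωB97M-V/def2-TZVP//B3LYP-D3(BJ)/def2-SVP in the gas phase. How far have C9-C2 and N5-C3 come at the transition state? The two forming bonds have made 27% of their change in bond order at the transition state, on average: by that measure (under 40% early, over 60% late) it is early; where it lies on the way, in per cent of the stretch, is another measure.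

Beyond the transition state, the atoms to read are again C9, C2, N5 and C3. Once 99% of the stretch of the path in which the bonds change lies behind, the electronic energy at B3LYP-D3(BJ)/def2-SVP in the gas phase has come to 41.7 kcal/mol below the complex of the two partners; C9-C2 measures 1.62 Å (bond order 0.93), N5-C3 measures 1.65 Å (0.92). At 99% of that stretch the path is not yet at its end: the energy there lies 10.9 kcal/mol above the minimum at the product end of the path. The step has a reaction energy of -52.6 kcal/mol in electronic energy between the minima at the two ends of the path at B3LYP-D3(BJ)/def2-SVP in the gas phase.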